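Drawn as `O[CH:8]=[O:3].CC(C)[CH2:9][OH:6]>>O[CH2:8][OH:3].CC(C)[CH:9]=[O:6]`, the step has a hydroxyl group and a hydrogen on the carbonyl carbon C8 of formic acid, and a branched carbon bearing two methyl groups next to C9, the carbinol carbon of isobutyl alcohol. The steps classed with this one are steps that start from two molecules, taken from a public data set and computed anew; they share one pattern of bonds with it: a carbon-hydrogen bond forms, a hydrogen-oxygen bond forms, a carbon-hydrogen bond breaks, a hydrogen-oxygen bond breaks, a carbon-oxygen single bond becomes a double bond and a carbon-oxygen double bond becomes a single bond. The class takes in which changing bonds share an atom and leaves out all else in a structure; in size the members go up to 9 non-hydrogen atoms. In formic acid, C8 is doubly bonded to O3, which carries no hydrogen. In the alcohol, C9 carries H9 and a second hydrogen and is singly bonded to O6, which carries H6. Two hydrogens change partners. The C9-H9 bond breaks and the new C8-H9 bond forms. The O6-H6 bond breaks and the new O3-H6 bond forms. C9-O6 rises to a double bond, and C8-O3 drops to a single bond. At the saddle point the reacting atoms C8, O3, H6, O6, C9 and H9 form a ring of six atoms. The products are methanediol, in which C8 now bears two hydroxyl groups and two hydrogens, and isobutyraldehyde, in which C9 is an aldehyde carbon bearing one hydrogen. Electronic energies in the gas phase, barriers from the separated molecules; both levels on geometries from B3LYP-D3(BJ)/def2-SVP. The barrier of this step: 30.5 kcal/mol at B3LYP-D3(BJ)/def2-SVP; 38.3 kcal/mol at ωB97M-V/def2-TZVP; the move, +7.8 kcal/mol. For that change the class's median is +9.1 kcal/mol over 30 steps computed alike; eight of ten lie between +8.1 kcal/mol and +10.1 kcal/mol; this step lies under the lower end of that span. For a next step of this class computed alike, add the class's median to its barrier at B3LYP-D3(BJ)/def2-SVP and allow 1.0 kcal/mol either way for the barrier at ωB97M-V/def2-TZVP: the sum lay that near in eight of ten or more of the steps counted. This step's own barriers, 30.5 kcal/mol at B3LYP-D3(BJ)/def2-SVP and 38.3 kcal/mol at ωB97M-V/def2-TZVP, differ by 7.8 kcal/mol; the sum with the median, 39.6 kcal/mol, is 1.3 kcal/mol off, outside the allowance. The 30 steps counted include this step.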